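`[BH3-:3][NH3+:4].C/[N:2]=[CH:8]/CC1OCCO1>>[BH2:3][NH2:4].C[NH:2][CH2:8]CC1OCCO1`

`[BH3-:3][NH3+:4].COC(C/[CH:8]=[N:2]/C)OC>>[BH2:3][NH2:4].COC(C[CH2:8][NH:2]C)OC`

One class holds both reactions shown: taken from left to right as drawn, either one is a transfer of two hydrogens from an amine borane to an imine.

One change separates the two: the 1,3-dioxolan-2-yl member has a five-membered ring, with two oxygens on one ring carbon and a two-carbon bridge closing the ring between them, where the dimethoxymethyl member has that carbon bearing two separate methoxy groups. Left-hand side, in each member: the amine borane, B3 joined to N4, with a formal minus charge on B3 and a formal plus charge on N4, and the imine, with N2 doubly bonded to C8 and a methyl group on N2. Right-hand side: a neutral molecule of B3 and N4, now without H3 and H4, and an amine. N2-H4 and C8-H3 are new bonds. N4-H4 and B3-H3 break. C8-N2 drops to a single bond. That leaves N2 bearing its methyl group, C8 and the former H4, and leaves C8 as a methylene carbon. Bond changes are identical in both members. The changed group sits on a methylene carbon bonded to C8, on both sides of each reaction. One carbon therefore stands between the group and C8, and the group itself has no bond that changes.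

Only the medium changes; the reaction energies stay electronic and at B3LYP-D3(BJ)/def2-SVP; right-hand side less left-hand side, taken between the separate, relaxed molecules of the two sides: that is either member's reaction energy; the same structures, those optimised in the gas phase, are used in both media; reaction energies are ranked with their signs, the more negative being the lower, and not ranked at 1.0 kcal/mol or less apart.

The 1,3-dioxolan-2-yl member has a reaction energy of -27.9 kcal/mol in the gas phase, the dimethoxymethyl member one of -29.8 kcal/mol; the dimethoxymethyl member's reaction energy is the lower of the two, by 1.9 kcal/mol.

The reaction energies in a conductor-like polarizable continuum model of toluene are -21.2 kcal/mol (the 1,3-dioxolan-2-yl member) and -23.1 kcal/mol (the dimethoxymethyl member): the dimethoxymethyl member is lower in reaction energy by 1.9 kcal/mol.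

Run the dimethoxymethyl member's reaction forwards and the 1,3-dioxolan-2-yl member's backwards, on paper: the energy of that exchange is the dimethoxymethyl member's reaction energy less the 1,3-dioxolan-2-yl member's.

From the gas phase to the conductor-like model of toluene, +6.7 kcal/mol is the shift of the 1,3-dioxolan-2-yl member's reaction energy and +6.7 kcal/mol that of the dimethoxymethyl member's; the difference is -1.9 kcal/mol both times: unchanged to the tenth.

For this class the count runs over 151 pairs, which draw on 125 reactions: signs aside, the median is 6.0 kcal/mol for a reaction energy's shift and 0.3 kcal/mol for a difference's change, and 0.6 kcal/mol bounds the change in eight pairs out of ten; a lower member is named in the gas phase in 95 pairs; in the conductor-like model of toluene that member stays lower in 93, gives way in none, and the call is too close in 2; this pair was itself counted.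

For a pair of the class that was not counted, carry the difference in the gas phase over unchanged; eight times out of ten the difference in the conductor-like model of toluene lies within 0.6 kcal/mol of that; the lower member stays the lower in 93 of 95 pairs that can be ranked; one reaction energy alone shifts by 6.0 kcal/mol in the median, at least double the 0.3 kcal/mol of a difference; agreement between the two settings is counted; the accuracy of the continuum model is a separate matter.

The rule holds exactly here: the difference is the same to the tenth at both settings; and the dimethoxymethyl member keeps the lower reaction energy from the gas phase to the conductor-like model of toluene.

How often such an estimate holds was counted on some computed cases of the class; for further cases it may hold less often.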